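The methyl member: `C[CH:1]=[N+:2]=[N-:4].c1coc([C:6]#[CH:7])n1>>C[C@H:1]1[N:2]=[N:4][C:6](c2ncco2)=[CH:7]1`. The acetyl member: `CC(=O)[CH:1]=[N+:2]=[N-:4].c1coc([C:6]#[CH:7])n1>>CC(=O)[C@@H:1]1[N:2]=[N:4][C:6](c2ncco2)=[CH:7]1`. The pair shown is made of two reactions of a single class: each time, from left to right as drawn, a 1,3-dipolar cycloaddition of a diazo compound to an alkyne.

The alkyne on the left-hand side is the same in both reactions: a terminal triple bond between C6 and C7, with C6 attached to a five-membered ring that holds one oxygen and one nitrogen. Beside it, each left-hand side has a diazo compound, a chain of C1, N2 and N4 with a positive formal charge on N2 and a negative one on N4. The right-hand side of each reaction is one molecule with a new ring of five atoms, running C1, N2, N4, C6, C7, and no formal charges. Two bonds are new on that side, C1-C7 and N4-C6. No bond is lost outright: C1-N2 drops to a single bond, and the triple bond C6-C7 drops to a double bond. The one group that is changed sits on C1: methyl in the methyl member, and acetyl, attached through its carbonyl carbon, in the acetyl member. On each side the group stands directly on C1, an atom whose bonds change: the diazo carbon on the left, a ring carbon between N2 and C7 on the right.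

The reaction energies compared are electronic ones, for the gas phase; structures are not part of the comparison: reactants and products are those optimised at B3LYP-D3(BJ)/def2-SVP for both levels; a difference of 1.0 kcal/mol or less is too close to call; above that, the lower reaction energy is the more negative or less positive one; for both members the reaction energy is taken between the separate, relaxed molecules of the two sides, right-hand side less left-hand side. For the reaction energy at B3LYP/def2-SVP the calculation returns -53.1 kcal/mol for the methyl member and -42.9 kcal/mol for the acetyl member: the methyl member is lower in reaction energy by 10.2 kcal/mol. The methyl member's reaction energy at B3LYP-D3(BJ)/def2-SVP amounts to -58.5 kcal/mol, the acetyl member's to -48.4 kcal/mol, so that the methyl member lies 10.1 kcal/mol lower. The difference, the acetyl member's reaction energy less the methyl member's, is itself a reaction energy: that of a formal exchange, the acetyl member's reaction run forwards and the methyl member's run backwards. The shifts from B3LYP/def2-SVP to B3LYP-D3(BJ)/def2-SVP are -5.4 kcal/mol (the methyl member) and -5.5 kcal/mol (the acetyl member): the difference goes from +10.2 kcal/mol to +10.1 kcal/mol, a change of 0.1 kcal/mol. The count for this class covers 566 pairs built from 491 reactions: by size, reaction energies shift by 6.8 kcal/mol in the median and differences change by 0.8 kcal/mol; eight in ten differences change by no more than 1.6 kcal/mol; a lower member is named at B3LYP/def2-SVP in 415 pairs; at B3LYP-D3(BJ)/def2-SVP that member stays lower in 372, gives way in 7, and the call is too close in 36; the pairs counted for the class include this pair. Given a further pair from this class, the difference at B3LYP-D3(BJ)/def2-SVP can be put equal to the one at B3LYP/def2-SVP, a rule that is off by 1.6 kcal/mol or less eight times out of ten; of the 415 ranked pairs the ranking survives in 372; one reaction energy alone shifts by 6.8 kcal/mol in the median, at least double the 0.8 kcal/mol of a difference; agreement between the two settings is counted; the accuracy of either level is a separate matter. Held against that rule, this pair's difference changes by 0.1 kcal/mol, within the rule's 1.6 kcal/mol; at B3LYP/def2-SVP as at B3LYP-D3(BJ)/def2-SVP, the lower reaction energy belongs to the methyl member.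

How often such an estimate holds was counted on some computed cases of the class; for further cases it may hold less often.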